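What could the forecaster see? It saw the drawn step, the bonds that change, the level, the medium and the question asked, and it saw no number from any calculation. The step is drawn as `[CH:1](CC)[S:9]c1n[nH]c([nH]c1=O)=O.c1ccccc1S(=O)(=O)[CH:2]=[CH2:4]>>n1c([S:9][C@@H:1]([CH2:4][CH:2]S(=O)(c2ccccc2)=O)CC)c([nH]c(=O)[nH]1)=O`. The step is an addition of a carbon radical to an alkene with an acceptor group. In the drawing, C1 bears an ethyl group, one hydrogen and S9, and S9 links it to a six-membered ring. C4 is the terminal carbon of the alkene, and C2 bears the sulfonyl group. C1-C4 forms, and C4-C2 becomes single.

What has to be known about the radical? The forecaster reasoned that lone-pair donation from S9 would stabilise it. The forecaster expected the sulfonyl group to lower the acceptor orbital of the alkene, so polar charge transfer should help the transition state. It thought the electron-poor ring on sulfur would weaken this help.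

And what of the two partners before they react? The forecaster assumed that contacts between the rings would hold them together. The forecaster assumed that weak contacts from the ring nitrogen-hydrogen groups to the sulfonyl oxygens would do the same. It reasoned that some of these contacts would have to loosen, and that this would add to the apparent barrier.

What about the forming bond? The forecaster expected a long one at the transition state. It thought a thio-stabilised radical would be less eager than an unstabilised alkyl radical, and that this would make the bond slightly shorter.

An energy needs a convention before it means anything. Here, gas-phase electronic energy is meant, counted from the complex of the two partners. Behind both geometries and energies stands a neural network potential, OrbMol v2.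

Does the step release energy? The calculation arrives at a -16.4 kcal/mol reaction energy, from the first minimum to the last. How high is the step? The computed answer is a barrier of 8.1 kcal/mol. The blind forecast of 10.0 kcal/mol for the barrier lies 1.9 kcal/mol over the calculated value. Just one starting conformer and arrangement of the partners was followed.

Which distances beside the new bond have to be checked? The computed geometry shows C4-C2 measuring 1.32 Å at the start of the path and a C1-S9 distance of 1.70 Å at the reactant end of the path. The saddle point shows C4-C2 measuring 1.36 Å in the transition structure and a C1-S9 distance of 1.72 Å at the saddle point. Next comes a C4-C2 distance of 1.48 Å at the path's end, with C1-S9 at 1.82 Å at the path's product end.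

What remains is the new bond itself. The structures give a C1-C4 separation of 1.54 Å in the path's last minimum and a C1-C4 distance of 2.20 Å at the transition state. The guess of 2.28 Å for C1-C4 is 0.08 Å longer than the calculated value. The potential approximates ωB97M-V with def2-TZVPD.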